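Which bonds does this step make and change as its two molecules become one? Read off the structures in `C[C:10](=[O:1])[C:8](C1CCCC1)=[C:9]=[O:7].[CH:2]#[CH:5]>>C[c:10]1[o:1][cH:2][cH:5][c:9](=[O:7])[c:8]1C1CCCC1`, a methyl group stands on C10, a cyclopentyl group stands on C8, and each of C2 and C5 bears one hydrogen atom. As drawn, from left to right, this step is a [4+2] cycloaddition of an alpha-oxoketene with an alkyne to a 4H-pyran-4-one. Reactant `C[C:10](=[O:1])[C:8](=[C:9]=[O:7])C1CCCC1` is a ketene. Its C9 is double-bonded to O7 and to C8, and C8 also carries an acetyl group, whose carbonyl unit is C10 with O1. The atoms O1, C10, C8 and C9 form a chain of four, with O1 and C9 at its two ends. Reactant `[CH:2]#[CH:5]` is ethyne, and its two carbon atoms, C2 and C5, share a triple bond. The product `C[c:10]1[o:1][cH:2][cH:5][c:9](=[O:7])[c:8]1C1CCCC1` is one molecule with a six-membered ring of five carbon atoms and one oxygen atom. Two bonds form: O1-C2 joins the acetyl oxygen to one ethyne carbon, and C9-C5 joins the ketene carbon to the other. No bond breaks as drawn. Within the ring, O1-C10 drops to a single bond, C8-C9 drops to a single bond, and C10-C8 rises to a double bond. C2-C5, triple in ethyne, is a double bond in the product. The geometries, the harmonic frequencies and the energies all come from one level, B3LYP-D3(BJ)/def2-SVP in the gas phase; a reaction energy here is the product side's energy less the reactant side's, taken between the separate, relaxed molecules of the two sides; in this class two molecules become one. For this step the calculation gives a reaction energy of -65.6 kcal/mol in electronic energy and of -59.3 kcal/mol with zero-point energy: its correction is +6.3 kcal/mol. Zero-point energy is what vibrations hold even at absolute zero; where two molecules join, part of their translation and rotation turns into new vibrations, which add to the product side's zero-point energy. Whatever the class, over 22,029 computed steps in which two molecules become one, the largest with 28 non-hydrogen atoms, +4.5 kcal/mol is the median correction, and from +3.4 kcal/mol to +5.6 kcal/mol lie four in five; without a class to go by, the estimate is the electronic reaction energy plus 4.5 kcal/mol, give or take 1.1 kcal/mol. That margin comes from the classes counted, most of them cycloadditions, and holds less often outside them. For the 277 steps counted in this class alone the correction has a median of +5.6 kcal/mol and spans +5.1 kcal/mol to +6.2 kcal/mol in four cases of five; this step's own correction lies over that range. The finer rule puts the reaction energy with zero-point energy of a further step of the class at its electronic reaction energy plus 5.6 kcal/mol, margin 0.6 kcal/mol, that range's farthest reach from its median; what the margin covers is the correction's spread, not the error of a reaction energy. Worked on this step, the rule by the count of molecules gives -61.1 kcal/mol; computed: -59.3 kcal/mol; 1.8 kcal/mol apart, outside the count's margin of 1.1 kcal/mol. By the class's rule the estimate is -65.6 kcal/mol plus 5.6 kcal/mol, or -60.0 kcal/mol: a gap of 0.7 kcal/mol to the computed -59.3 kcal/mol, outside that rule's margin of 0.6 kcal/mol; here the class's rule comes nearer.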